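`C=CC[N:1]=[N+:6]=[N-:9].C[C:4]1=[CH:7]C1>>C=CC[N:1]1[N:6]=[N:9][C@H:7]2C[C@@:4]12C`

`CC(C)[N:1]=[N+:6]=[N-:9].C[C:4]1=[CH:7]C1>>CC(C)[N:1]1[N:6]=[N:9][C@@H:7]2C[C@:4]12C`

The pair shown is made of two reactions of a single class: from left to right as drawn, a 1,3-dipolar cycloaddition of an azide to an alkene each time.

Same in both: one molecule on the left-hand side is a three-membered carbon ring, with a double bond between C4 and C7, a methyl group on C4 and a methylene carbon closing the ring. The other is an azide, a chain N1, N6, N9, with a positive formal charge on N6 and a negative one on N9. The right-hand side of each reaction is one molecule with two fused rings: a five-membered ring of N1, N6, N9, C7 and C4, sharing C4-C7 with the three-membered ring. N1-C4 forms and N9-C7 forms, and these two new bonds close the five-membered ring. No bond is lost outright. C4-C7 drops to a single bond, and N1-N6 drops to a single bond. The formal charges on N6 and N9 are gone on the right.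

The one changed group stands on N1. In the allyl member it is a three-carbon chain, joined through its methylene end and carrying a carbon-carbon double bond at the far end. In the isopropyl member it is a carbon bearing two methyl groups, joined through that carbon. On the left-hand side, N1 is the end of the azide chain; on the right-hand side, it is a ring atom bonded to N6 and C4. On both sides the group sits directly on an atom whose bonds change.

The same structures, optimised at B3LYP-D3(BJ)/def2-SVP, are used for both kinds of energy, and the harmonic frequencies come from that level; neither the level nor the medium changes: each number is a reaction energy at B3LYP-D3(BJ)/def2-SVP in the gas phase; for both members the reaction energy is taken between the separate, relaxed molecules of the two sides, right-hand side less left-hand side; lower means more negative or less positive, and a lower member is named only where the two differ by more than 1.0 kcal/mol; the conditions behind a free energy are an ideal gas at 1 atm for each molecule, and 298.15 K; both reactions join two molecules into one; the entropy lost with the free motion of two molecules enters only the free energy, with a plus sign.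

In electronic energy the reaction energy of the allyl member is -52.9 kcal/mol and that of the isopropyl member -51.4 kcal/mol; the allyl member's reaction energy is the lower of the two, by 1.5 kcal/mol.

The allyl member has a reaction energy of -34.9 kcal/mol in free energy, the isopropyl member one of -32.9 kcal/mol; the allyl member's reaction energy is the lower of the two, by 2.0 kcal/mol.

Run the isopropyl member's reaction forwards and the allyl member's backwards, on paper: the energy of that exchange is the isopropyl member's reaction energy less the allyl member's.

Between electronic energy and free energy the shifts in reaction energy are +18.0 kcal/mol for the allyl member, +18.5 kcal/mol for the isopropyl member; with its sign, the difference is +1.5 kcal/mol before and +2.0 kcal/mol after the change, 0.5 kcal/mol apart.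

For 490 pairs from 505 reactions of the class, by size, reaction energies shift by 17.6 kcal/mol in the median and differences change by 0.4 kcal/mol; eight in ten differences change by no more than 0.7 kcal/mol; ranking is possible in electronic energy for 350 pairs: in free energy the ranking comes out the same in 320, opposite in 1, too close to call in 29; this pair was itself counted.

In the case of one more pair from this class, the difference in electronic energy is kept as the estimate in free energy, with 0.7 kcal/mol either way covering eight cases out of ten; in 320 of the 350 ranked pairs the lower member stays the same; for a single reaction energy the median shift is 17.6 kcal/mol, two times the difference's 0.4 kcal/mol or more; what is measured is the change of the kind of energy, not the error of the harmonic treatment.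

In this pair the difference changes by 0.5 kcal/mol, within the rule's 0.7 kcal/mol; in electronic energy as in free energy, the lower reaction energy belongs to the allyl member.

How often such an estimate holds was counted on some computed cases of the class; for further cases it may hold less often.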